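`C/[C:1](N)=[CH:3]/[C:6](C)=[C:8](\C)N`

The bonds C8-C1, C8-C6, C6-C3 and C1-C3 are the ones to be made or altered in `C/[C:1](N)=[CH:3]/[C:6](C)=[C:8](\C)N>>C[C:1]1(N)[CH:3]=[C:6](C)[C:8]1(C)N`: what happens to each of them, and what barrier does this step have in two kinds of calculation? The class of this step gathers steps that start from one molecule, drawn from a public data set and recomputed alike, in each of which, as here, a carbon-carbon bond forms, a carbon-carbon single bond becomes a double bond and two carbon-carbon double bonds become single bonds. Of a structure only the changing bonds, and which of them have an atom in common, decide on membership; 10 non-hydrogen atoms is the largest member's size. The reactant `C/[C:1](N)=[CH:3]/[C:6](C)=[C:8](\C)N` is an open-chain conjugated diene with no ring. Its four-carbon backbone runs C1, C3, C6, C8, with double bonds C1-C3 and C6-C8 joined through the single bond C6-C3. The two ends of that backbone are alike in what they carry: C1 bears a methyl group and an amino group, and C8 bears a methyl group and an amino group. Of the two inner atoms, C3 bears one hydrogen and C6 bears a methyl group. The new bond C8-C1 joins the two ends of the backbone. C1-C3 drops to a single bond, C8-C6 drops to a single bond, and C6-C3 rises to a double bond. At the saddle point the reacting atoms C1, C3, C6 and C8 form a ring of four atoms. The product `C[C:6]1=[CH:3][C:1](C)(N)[C:8]1(C)N` is a cyclobutene, and its four-membered carbon ring is what is new: C1 and C8, each with its methyl and amino group, are now saturated ring carbons. Gas phase, electronic energies, barriers from the minimum at the reactant end of the path; the geometries come from B3LYP-D3(BJ)/def2-SVP. This step's barrier reads 46.1 kcal/mol at B3LYP/def2-SVP and 44.7 kcal/mol at B3LYP-D3(BJ)/def2-SVP, a move by -1.4 kcal/mol. Eight of ten of the 388 steps of its class computed alike show a move between -1.2 kcal/mol and +0.1 kcal/mol, with a median of -0.5 kcal/mol: this step lies under the lower end of that span. A small median move, -0.5 kcal/mol: the allowance is what to mind; what carries over to a next step computed alike is the barrier at B3LYP/def2-SVP plus the class's median, with an allowance of 0.7 kcal/mol, as an estimate of the barrier at B3LYP-D3(BJ)/def2-SVP: the sum lay that near in eight of ten or more of the steps counted. Taken as it is, this step's barrier at B3LYP/def2-SVP misses the one at B3LYP-D3(BJ)/def2-SVP by 1.4 kcal/mol; with the median added the sum reads 45.6 kcal/mol and misses by 0.9 kcal/mol: outside the allowance. This step is itself among the 388 steps counted.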